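Start with the groups around the reacting atoms in this reaction: `N#CC[C:5](CC#N)=[S+:3][O-:6].CO[C:2]#[C:9]C>>CO[C:2]1=[C:9](C)[O:6][S:3][C:5]1(CC#N)CC#N`. Partner A is `N#CC[C:5](CC#N)=[S+:3][O-:6]`, which bears S3, C5 and O6, and partner B is `C[C:9]#[C:2]OC`, which bears C2 and C9. On partner A, C5 carries two cyanomethyl groups and is double-bonded to S3, and S3 carries O6; the drawing puts a positive formal charge on S3 and a negative one on O6. On partner B, a triple bond joins C2 and C9, with a methoxy group on C2 and a methyl group on C9.

As drawn, from left to right, this step is a 1,3-dipolar cycloaddition of a sulfine (a thiocarbonyl oxide) to an alkyne.

What has to change? Two new bonds have to form, C5-C2 and O6-C9, closing a five-membered ring of C2, C9, O6, S3 and C5. C5-S3 drops to a single bond, and the triple bond C2-C9 ends up as a double bond in the ring. So what do you need to find out? How far apart are the bonding atoms at the saddle point? Which partner gives electrons? What does it cost to bend each partner into shape? And how high is the barrier?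

Go to the transition state, where the reacting atoms form a ring of five atoms. The calculation locates it with a single imaginary frequency of 392i cm-1, and the path runs in one stage. The optimised structure has lengths of 2.18 Å for C5-C2 and 2.31 Å for O6-C9 at the transition state. Compare C5-C2 at 1.52 Å at the product end of the path and O6-C9 at 1.36 Å.

How far have the bonds come? By bond order is meant the Wiberg bond order in the IAO basis, by charge the IAO charge, at B3LYP-D3(BJ)/def2-SVP. The saddle point carries C5-C2 with a bond order of 0.34 at the transition state and O6-C9 with a bond order of 0.24. On average the two forming bonds stand at 29% of their change in bond order, and the calculation assigns the pair a synchronicity of 0.79 at the transition state. Among the bonds already present in the partners, you find C5-S3 with a bond order of 1.28 at the transition state, C2-C9 with a bond order of 2.31 and S3-O6 with a bond order of 1.17. Where does that place the structure on the path? The transition state is early.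

Which way does charge go? Partner B has given up 0.10 e of charge at the transition state, and partner A has taken up 0.10 e of charge at the transition state.

Now for the energies: here the level is ωB97M-V/def2-TZVP//B3LYP-D3(BJ)/def2-SVP in the gas phase, energies are told in electronic energy and a barrier is measured from the complex of the two partners, save where something else is named. What does the bending cost? The electronic distortion energy of partner A at B3LYP-D3(BJ)/def2-SVP in the gas phase, 15.9 kcal/mol, is larger than that of partner B, 12.3 kcal/mol. Against that cost stands an electronic interaction energy of -20.8 kcal/mol between the two distorted partners at the transition state at B3LYP-D3(BJ)/def2-SVP in the gas phase.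

How high is the climb, then? It comes out as a barrier of 27.5 kcal/mol at ωB97M-V/def2-TZVP//B3LYP-D3(BJ)/def2-SVP in the gas phase, in electronic energy, above the complex of the two partners.

And where does the step end? The ring closes with a reaction energy of -50.0 kcal/mol at ωB97M-V/def2-TZVP//B3LYP-D3(BJ)/def2-SVP in the gas phase, in electronic energy, between the minima at the two ends of the path.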